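In `C[C:2](=O)[O:3]/[C:8](C)=[CH:9]\[C:5](=[O:7])C(C)(C)C` an acetyl group sits on O3, and O3 sits on C8, which also carries a methyl group. C8 is joined through the vinyl carbon C9 to C5, which bears the tert-butyl group and the carbonyl oxygen O7. In `C[C:8](=[O:3])/[CH:9]=[C:5](\[O:7][C:2](C)=O)C(C)(C)C` the acetyl group sits on O7 and C8 is a ketone carbon. The bond O7-C2 forms and O3-C2 breaks. C5-C9 and C8-O3 each rise to a double bond, while O7-C5 and C9-C8 each drop to a single bond.

The forecaster reasoned that the barrier should be high, because O7 would be only a weak nucleophile and C2 would have to turn tetrahedral in a cyclic transition state. The forecaster reasoned that reactant and product would be the same kind of enol ester and that the reaction energy should lie close to zero. It judged that the tert-butyl group would cost slightly more beside the acetoxy group in the product than it would relieve in the ketone, so the step should be marginally uphill.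

This discussion concerns one saddle point and the several energies that can be quoted for it. As the common footing, the level is ωB97M-V/def2-TZVP//B3LYP-D3(BJ)/def2-SVP in the gas phase and the energies are given in electronic energy, unless something else is named; a barrier is counted from the reactant at its lowest located minimum. The climb to the saddle point comes out as a barrier in electronic energy above the reactant at its lowest located minimum at ωB97M-V/def2-TZVP//B3LYP-D3(BJ)/def2-SVP in the gas phase that comes to 13.8 kcal/mol. The blind forecast of 29.0 kcal/mol for the barrier in electronic energy above the reactant at its lowest located minimum at ωB97M-V/def2-TZVP//B3LYP-D3(BJ)/def2-SVP in the gas phase lies 15.2 kcal/mol over the calculated value. For the balance between the two sides, the calculation arrives at a reaction energy of -0.6 kcal/mol in electronic energy between the separate, relaxed molecules of the two sides at ωB97M-V/def2-TZVP//B3LYP-D3(BJ)/def2-SVP in the gas phase. The blind forecast of 2.0 kcal/mol for the reaction energy in electronic energy between the separate, relaxed molecules of the two sides at ωB97M-V/def2-TZVP//B3LYP-D3(BJ)/def2-SVP in the gas phase lies 2.6 kcal/mol over the calculated value.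

The kinds of energy can now be taken in turn. With zero-point energy included, the saddle point stands at a barrier in electronic energy with zero-point energy above the reactant at its lowest located minimum at ωB97M-V/def2-TZVP//B3LYP-D3(BJ)/def2-SVP in the gas phase that comes to 13.4 kcal/mol. The next kind yields a barrier in enthalpy above the reactant at its lowest located minimum at ωB97M-V/def2-TZVP//B3LYP-D3(BJ)/def2-SVP in the gas phase that comes to 12.9 kcal/mol. Harmonic free energy then gives a barrier in free energy (harmonic, 1 atm) above the reactant at its lowest located minimum at ωB97M-V/def2-TZVP//B3LYP-D3(BJ)/def2-SVP in the gas phase that comes to 14.7 kcal/mol.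

The treatment of low modes after Grimme places each vibration's entropy between that of a harmonic oscillator and that of a free rotor, closer to the rotor the softer the vibration, and leaves zero-point energy and enthalpy harmonic. Treated in this way, the saddle point has a barrier in free energy (low modes after Grimme, 1 atm) above the reactant at its lowest located minimum at ωB97M-V/def2-TZVP//B3LYP-D3(BJ)/def2-SVP in the gas phase that comes to 14.3 kcal/mol.

The standard state remains. In the harmonic treatment, the calculation has a barrier in free energy (harmonic, 1 M) above the reactant at its lowest located minimum at ωB97M-V/def2-TZVP//B3LYP-D3(BJ)/def2-SVP in the gas phase that comes to 14.7 kcal/mol. With the low modes after Grimme, the corresponding entry is a barrier in free energy (low modes after Grimme, 1 M) above the reactant at its lowest located minimum at ωB97M-V/def2-TZVP//B3LYP-D3(BJ)/def2-SVP in the gas phase that comes to 14.3 kcal/mol.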